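A student asks: how high is the climb in the step `C1CCC(C[C:4](=[O:3])[CH2:2][SiH3:1])C1>>C1CCC(C[C:4]([O:3][SiH3:1])=[CH2:2])C1`, and what do the bonds do along the way?

Good question, so let us go slowly and start with what is drawn. On the left, C2 is a methylene carbon that carries the silyl group, with Si1 as its silicon. C2 is joined to the carbonyl carbon C4. C4 carries the doubly bonded oxygen O3 and, on its other side, a cyclopentylmethyl group. That group holds a ring of five carbons. On the right, Si1 sits on O3, and C2 and C4 are joined by a double bond.

The step drawn here, read from left to right, is a 1,3-shift of a silyl group from carbon to oxygen.

So Si1-O3 forms and Si1-C2 breaks, while C2-C4 rises to a double bond and C4-O3 drops to a single bond.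

Consider what one would expect from these structures alone. The forecaster reasoned that Si1 would expand its coordination. The forecaster expected O3 to begin bonding to Si1 while Si1-C2 was still largely intact. It concluded that the forming bond would lead and the breaking bond would lag. The whole motion should run in one stage with no intermediate. The forecaster reasoned that the four-center geometry would distort the bond angles at C2 and at the carbonyl. That distortion should give the step its barrier. The transition state was expected to sit near the middle of the path.

Now for the calculation, and two conventions for the numbers. Throughout, energies are given in electronic energy at B3LYP-D3(BJ)/def2-SVP in the gas phase and a barrier is counted from the minimum at the reactant end of the path, unless something else is named. Also, the bond orders are of Wiberg's kind, in the IAO basis and the charges are IAO charges.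

Take Si1 and its two neighbours, O3 and C2: 26% of the way along the stretch of the path in which the bonds change, the electronic energy at B3LYP-D3(BJ)/def2-SVP in the gas phase lies 15.0 kcal/mol above the minimum at the reactant end of the path; Si1-O3 measures 2.24 Å (bond order 0.15), Si1-C2 measures 1.97 Å (0.82).

Where on the path does the transition state lie? 61% of the stretch of the path in which the bonds change lies before the transition state. The blind forecast that the transition state would be central holds: at the transition state the two forming and breaking bonds stand, on average, at 55% of their change in bond order; under 40% counts as early and over 60% as late, so it is central; the per cent of the stretch measures something else, the place on the way.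

How high is the saddle? The climb comes out as a 26.1 kcal/mol barrier at ωB97M-V/def2-TZVP//B3LYP-D3(BJ)/def2-SVP in the gas phase, in electronic energy, above the minimum at the reactant end of the path. The path's own figure is a 30.2 kcal/mol barrier at B3LYP-D3(BJ)/def2-SVP in the gas phase, in electronic energy, above the minimum at the reactant end of the path. The blind forecast of 26.0 kcal/mol for the barrier in electronic energy above the minimum at the reactant end of the path at B3LYP-D3(BJ)/def2-SVP in the gas phase lies 4.2 kcal/mol under the calculated value.

Do Si1-O3 and Si1-C2 change together or one after the other? Si1-O3 has made half of its change by 57% of the stretch of the path in which the bonds change, and Si1-C2 has made half of its change by 59% of that stretch. The blind forecast that Si1-O3 would change before Si1-C2 along the path stays open: the calculation does not settle it. As for the shape of the path, the forecast that the path would run in one stage holds: along the path the bonds change in one stage.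

Look once more at Si1 with O3 and C2: 97% of the way along the stretch of the path in which the bonds change, the electronic energy at B3LYP-D3(BJ)/def2-SVP in the gas phase lies 10.3 kcal/mol above the minimum at the reactant end of the path; Si1-O3 measures 1.74 Å (bond order 0.73), Si1-C2 measures 2.63 Å (0.05).

At 97% of that stretch the path is not yet at its end: the energy there lies 16.6 kcal/mol above the minimum at the product end of the path. The step shows a reaction energy of -6.3 kcal/mol at B3LYP-D3(BJ)/def2-SVP in the gas phase, in electronic energy, between the minima at the two ends of the path.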